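Which groups sit on the reacting atoms? In `[H]/N=C(/C)[N@@H+:6]([O-:7])[CH2:4]O>>[H]/N=C(/C)[NH:6][O:7][CH2:4]O` the methylene carbon C4 bears a hydroxyl group and is bonded to N6, and N6 also bears one hydrogen, the oxygen O7 and a carbon that carries a methyl group and a double bond to an imine nitrogen. A carbon-oxygen bond forms and a carbon-nitrogen bond breaks: this pattern the step shares with the other members of its class, steps that start from one molecule, all from a public data set, all recomputed alike. For the class it counts which bonds change and which of them share an atom, nothing else in the molecule; no member has more than 10 non-hydrogen atoms.

What kind of molecule is the reactant? It is one open-chain molecule of seven non-hydrogen atoms, with no ring anywhere in the drawing. Its two formal charges stand on neighbouring atoms, the positive one on N6 and the negative one on O7, and the molecule as a whole is neutral.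

Which bonds change, and between which atoms? C4-O7 forms and C4-N6 breaks, in the same step. Both bonds share C4, and their other ends, N6 and O7, are bonded to each other. The hydroxymethyl group thus changes its point of attachment between two adjacent atoms.

What is new in the product, `[H]/N=C(/C)[NH:6][O:7][CH2:4]O`? The new bond is C4-O7: C4 now bears two oxygens, O7 and that of its hydroxyl group. O7 now links N6 to C4, and both formal charges are gone.

Electronic energies in the gas phase, barriers from the minimum at the reactant end of the path; both levels on geometries from B3LYP-D3(BJ)/def2-SVP. This step's barrier reads 49.3 kcal/mol at B3LYP-D3(BJ)/def2-SVP and 50.3 kcal/mol at ωB97M-V/def2-TZVP, a move by +1.0 kcal/mol. Among the 145 steps of its class computed alike the median move is +0.6 kcal/mol; between -2.4 kcal/mol and +2.8 kcal/mol lie eight of ten: this step lies inside that span. The class's median move, +0.6 kcal/mol, is smaller than the allowance, so it is the allowance that counts; for a next step computed alike expect the barrier at ωB97M-V/def2-TZVP within 3.0 kcal/mol of its barrier at B3LYP-D3(BJ)/def2-SVP plus the class's median: it held in eight of ten or more of these steps. With nothing added this step's barrier at B3LYP-D3(BJ)/def2-SVP lies 1.0 kcal/mol from the one at ωB97M-V/def2-TZVP; the class's median brings it to 49.9 kcal/mol, which is 0.4 kcal/mol off: within the allowance. This step belongs to the 145 steps counted.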